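I start with what the forecaster had in front of it. It had the two structures, the bonds that change, the level, the medium and the question. It had no number from the calculation. So I look at the same drawing and commit to nothing beyond it.

The step as drawn is `CC(=O)[C:3](=[O:9])[C@@H:6](C)[Si:1](C)(C)C>>CC(=O)/[C:3]([O:9][Si:1](C)(C)C)=[CH:6]/C`.

I read the left side. Si1 is bonded to C6, and C6 also carries a methyl group and a hydrogen. C6 is joined to C3. C3 is a carbonyl carbon with O9 on it, and it also carries an acetyl group. Now the right side. Si1 is bonded to O9, and C3 and C6 share a double bond. The acetyl group is still there, unchanged as drawn. So Si1-O9 forms and Si1-C6 breaks. C6-C3 rises to a double bond. C3-O9 drops to a single bond.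

The step drawn here, read from left to right, is a 1,3-shift of a silyl group from carbon to oxygen.

Now the forecaster's reasoning. It pictured silicon bridging C6 and O9 in one cyclic arrangement. The forecaster reasoned that silicon would tolerate such bridging. It argued that trading a silicon-carbon bond for a stronger silicon-oxygen bond would drive the shift. It thought the new double bond would gain from conjugation with the acetyl carbonyl. It reasoned that the acetyl group would also ease the passage over the barrier. The forecaster concluded with one figure for that barrier. For the geometry, it pictured the breaking bond stretched well beyond its normal length. It expected the forming bond to be fairly short already, since silicon-oxygen bonds should be short and strong. The saddle point should be central, with the two bonds about equally far along.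

I turn to the calculation. It locates a saddle point with a single imaginary frequency of 436i cm-1. The path has a single stage.

I take the breaking bond next. The optimised structures have an Si1-C6 distance of 1.95 Å at the reactant end of the path and an Si1-C6 distance of 2.32 Å at the transition state. The forecast of 2.30 Å for Si1-C6 is 0.02 Å shorter than the calculated value and counts as a hit.

Now the bond that forms. The saddle point has an Si1-O9 distance of 2.05 Å. The forecast of 1.95 Å for Si1-O9 is 0.10 Å shorter than the calculated value and counts as a hit. The path ends with an Si1-O9 distance of 1.71 Å at the product end of the path.

What does the motion at the saddle point look like? Of the stretching of the two forming and breaking bonds in the imaginary mode, Si1-C6 makes up 60%.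

I want the atoms at the two ends of the new bond, and then the bonds themselves. The charges are IAO charges and the bond orders are of Wiberg's kind, in the IAO basis. For silicon, the calculation has Si1 with a charge of 1.11 e at the reactant end of the path and Si1 with a charge of 1.20 e at the transition state. For oxygen, it has O9 with a charge of -0.41 e at the reactant end of the path and O9 with a charge of -0.51 e at the transition state.

On to the bonds at the saddle point. I read an Si1-O9 bond order of 0.34 and an Si1-C6 bond order of 0.34. The carbon skeleton and the carbonyl show a C6-C3 bond order of 1.33 and a C3-O9 bond order of 1.38.

How far has each bond come? Si1-O9 stands at 44% of its change in bond order. Si1-C6 stands at 57% of its change in bond order. On average the two forming and breaking bonds stand at 51% of their change in bond order. The blind forecast that the transition state would be central holds: the saddle point is central.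

That leaves the energy. The level is B3LYP-D3(BJ)/def2-SVP in the gas phase and the energies are given in electronic energy, unless something else is named; a barrier is counted from the reactant at its lowest located minimum.

I begin with the two ends of the step. The whole step comes out with a reaction energy of -15.9 kcal/mol in electronic energy between the separate, relaxed molecules of the two sides at B3LYP-D3(BJ)/def2-SVP in the gas phase.

Now the climb, and I test the medium on it. Going from the gas phase to a conductor-like polarizable continuum model of acetonitrile at B3LYP-D3(BJ)/def2-SVP, in electronic energy, lowers the barrier, counted from the reactant at its lowest located minimum, by 2.0 kcal/mol. Going from the gas phase to a conductor-like polarizable continuum model of toluene at B3LYP-D3(BJ)/def2-SVP, in electronic energy, moves the barrier, counted from the reactant at its lowest located minimum, by 0.9 kcal/mol, which counts as about the same.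

Next I change the method. One result is a barrier of 41.4 kcal/mol in electronic energy above the reactant at its lowest located minimum at B3LYP-D3(BJ)/def2-TZVP//B3LYP-D3(BJ)/def2-SVP in the gas phase. Another is a barrier of 44.0 kcal/mol in electronic energy above the reactant at its lowest located minimum at M06-2X/6-311+G(d,p)//B3LYP-D3(BJ)/def2-SVP in the gas phase. A third is a barrier of 45.8 kcal/mol in electronic energy above the reactant at its lowest located minimum at ωB97X-D/def2-SVP//B3LYP-D3(BJ)/def2-SVP in the gas phase.

The figure to hold on to is a barrier of 44.2 kcal/mol in electronic energy above the reactant at its lowest located minimum at B3LYP-D3(BJ)/def2-SVP in the gas phase. The blind forecast of 28.0 kcal/mol for the barrier in electronic energy above the reactant at its lowest located minimum at B3LYP-D3(BJ)/def2-SVP in the gas phase lies 16.2 kcal/mol under the calculated value.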